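What the forecaster could see was the drawing of one step, the bonds marked as changing, the level and the medium. What it could not see was any number from the calculation. The step, as drawn, is `FC(F)[C:8](=[CH2:6])[CH2:4][O:9][C:5](C(F)(F)F)=[NH:1]>>FC(F)[C:8]([CH2:6][NH:1][C:5](C(F)(F)F)=[O:9])=[CH2:4]`.

The step drawn here, read from left to right, is a [3,3]-sigmatropic rearrangement of an allylic imidate to an amide (the Overman type).

What do the drawn structures say? On the left, O9 links C4 to C5. C5 bears the trifluoromethyl group and a double bond to N1. C4 is joined to C8, and C8 carries the difluoromethyl group and a double bond to C6. N1-C6 forms and O9-C4 breaks. C5-O9 rises to a double bond and N1-C5 drops to a single bond. C4-C8 rises to a double bond and C8-C6 drops to a single bond. The product on the right is an amide with its nitrogen on C6 and a new double bond between C4 and C8.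

How high should the climb be? The forecaster reasoned that the trifluoromethyl group on C5 would lower the barrier. It thought that the difluoromethyl group on C8 would draw electron density from the alkene and slightly slow the attack of the nitrogen. The forecaster guessed a figure for the barrier from there.

Where should the transition state lie? The forecaster reasoned that the amide carbonyl would be much more stable than the imidate, and it expected a large driving force. It argued that this should move the saddle point somewhat toward the reactant. It thought that shifts of this kind would be fairly synchronous in geometry, so it concluded that the transition state would be central.

How long should the two changing bonds be? The forecaster expected the breaking bond to be stretched well beyond a single bond but still clearly interacting. It reasoned that the forming bond would be somewhat longer than the breaking one, since breaking should run slightly ahead of making.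

Now the calculation. The reacting atoms form a ring of six atoms in a chair. For the new bond, the optimised structures have N1-C6 at 1.44 Å at the product end of the path and N1-C6 at 2.17 Å at the transition state. The forecast of 2.25 Å for N1-C6 turned out 0.08 Å too long, which counts as a hit.

Now the bond that is lost. It starts with O9-C4 at 1.44 Å at the reactant end of the path and stands with O9-C4 at 1.95 Å at the transition state. The forecast of 2.05 Å for O9-C4 turned out 0.10 Å too long, which counts as a hit.

How far has the bonding changed at the saddle point? Bond orders are Wiberg bond orders in the IAO basis and charges are IAO charges, at B3LYP-D3(BJ)/def2-SVP. Around the ring, the calculation shows C5-O9 with a bond order of 1.38 at the transition state, C4-C8 with a bond order of 1.38 and N1-C5 with a bond order of 1.55. Beside these stands C8-C6 with a bond order of 1.48. For the oxygen in the ring, the calculation sets -0.33 e on O9 at the reactant end of the path beside -0.43 e on O9 at the transition state. For the alkene end it sets -0.25 e on C6 at the reactant end of the path beside -0.15 e on C6 at the transition state.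

Next, the two bonds that form and break. They carry N1-C6 with a bond order of 0.32 and O9-C4 with a bond order of 0.39. N1-C6 stands at 32% of its change in bond order, and O9-C4 stands at 56% of its change in bond order. O9-C4 is further along than N1-C6 at the transition state. The two forming and breaking bonds have made 44% of their change in bond order on average at the transition state, with a synchronicity of 0.73 at the transition state. The blind forecast that the transition state would be central holds: the transition state is central.

What remains is the energy. The level is ωB97M-V/def2-TZVP//B3LYP-D3(BJ)/def2-SVP in the gas phase, the energies are given in free energy (harmonic, 1 M) and a barrier is counted from the reactant at its lowest located minimum, unless something else is named. The path runs in one stage. Across the whole step the calculation has a reaction energy of -18.5 kcal/mol at ωB97M-V/def2-TZVP//B3LYP-D3(BJ)/def2-SVP in the gas phase, in free energy (harmonic, 1 M), between the reactant and the product, each at its lowest located minimum.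

What does a surrounding medium do to the climb? The barrier, counted from the reactant at its lowest located minimum, falls by 1.6 kcal/mol on the way from the gas phase into the SMD (solvation model based on density) continuum model of toluene, at B3LYP-D3(BJ)/def2-SVP, in electronic energy. The barrier, counted from the reactant at its lowest located minimum, falls by 2.7 kcal/mol on the way from the gas phase into the SMD (solvation model based on density) continuum model of acetonitrile, at B3LYP-D3(BJ)/def2-SVP, in electronic energy.

How high is the barrier with each functional? The barrier in free energy (harmonic, 1 M) above the reactant at its lowest located minimum in the gas phase, always with the saddle point and the minima on both sides as optimised at B3LYP-D3(BJ)/def2-SVP, comes to 31.3 kcal/mol at B3LYP-D3(BJ)/def2-SVP, 36.6 kcal/mol at M06-2X/6-311+G(d,p), 37.3 kcal/mol at M06-2X/6-31G(d), 36.0 kcal/mol at ωB97X-D/def2-TZVP and 35.5 kcal/mol at ωB97M-V/def2-TZVP. The blind forecast of 28.0 kcal/mol for the barrier in free energy (harmonic, 1 M) above the reactant at its lowest located minimum at ωB97M-V/def2-TZVP//B3LYP-D3(BJ)/def2-SVP in the gas phase turned out 7.5 kcal/mol too low.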